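`CC[C:4]#[N+:3][N-:6]C.O=[N+]([O-])c1ccc([C:9]#[CH:7])cc1>>CC[c:4]1[n:3][n:6](C)[cH:7][c:9]1-c1ccc([N+](=O)[O-])cc1`

`CC[C:4]#[N+:3][N-:6]C.CC(C)[C:9]#[CH:7]>>CC[c:4]1[n:3][n:6](C)[cH:7][c:9]1C(C)C`

The two reactions shown share their class: either one, taken from left to right as drawn, is a 1,3-dipolar cycloaddition of a nitrile imine to an alkyne.

The single change between the two structures is the group on C9: the 4-nitrophenyl member carries a 4-nitrophenyl group there, the isopropyl member an isopropyl group. On the left-hand side of each reaction stand two molecules. The nitrile imine has an ethyl group on C4, N3 bonded to C4 and N6, a methyl group on N6, a formal positive charge on N3 and a formal negative charge on N6. The alkyne has a hydrogen on C7 and the varied group on C9. The right-hand side of each reaction is one molecule, a pyrazole, with a five-membered ring that holds two adjacent nitrogen atoms. Its ring atoms, in sequence, are C4, N3, N6, C7 and C9. The right-hand side has two bonds that the left-hand side has not: C4-C9 and N6-C7. No bond between labelled atoms is gone, while the two formal charges are. C4-N3 and C9-C7 are triple bonds on the left-hand side and ring bonds on the right-hand side. In both members the varied group sits directly on C9, an atom whose bonds change: on an alkyne carbon on the left-hand side, on the ring carbon between C4 and C7 on the right-hand side. The isopropyl group is bonded to C9 through its central carbon, the 4-nitrophenyl group through a benzene ring carbon, with the nitro group in the para position to that carbon.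

Reaction energies are ranked with their signs, the more negative being the lower, and not ranked at 1.0 kcal/mol or less apart; the same structures, those optimised at B3LYP-D3(BJ)/def2-SVP, are used at both levels; the reaction energies compared are electronic ones, for the gas phase; either member's reaction energy is a difference between the separate, relaxed molecules of the two sides: right-hand side less left-hand side.

At B3LYP/def2-SVP, -103.7 kcal/mol is computed as the reaction energy of the 4-nitrophenyl member, -101.9 kcal/mol as that of the isopropyl member: the 4-nitrophenyl member is lower in reaction energy by 1.8 kcal/mol.

At B3LYP-D3(BJ)/def2-SVP the reaction energy of the 4-nitrophenyl member is -112.2 kcal/mol and that of the isopropyl member -109.8 kcal/mol, so that the 4-nitrophenyl member lies 2.4 kcal/mol lower.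

The isopropyl member's reaction energy less the 4-nitrophenyl member's equals the energy of an exchange on paper, in which the isopropyl member's reaction runs forwards and the 4-nitrophenyl member's backwards.

On going from B3LYP/def2-SVP to B3LYP-D3(BJ)/def2-SVP the reaction energy of the 4-nitrophenyl member shifts by -8.5 kcal/mol, the one of the isopropyl member by -7.9 kcal/mol; the difference reads +1.8 kcal/mol at B3LYP/def2-SVP and +2.4 kcal/mol at B3LYP-D3(BJ)/def2-SVP and so changes by 0.6 kcal/mol.

From 199 reactions of this class 190 pairs were formed and counted: by size, reaction energies shift by 7.4 kcal/mol in the median and differences change by 0.5 kcal/mol; eight in ten differences change by no more than 1.1 kcal/mol; 147 pairs can be ranked at B3LYP/def2-SVP, and at B3LYP-D3(BJ)/def2-SVP the ranking is unchanged in 132, reversed in none and lost, as too close, in 15; this pair is one of the pairs counted for the class.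

On a further pair from this class, take the difference at B3LYP-D3(BJ)/def2-SVP to be its value at B3LYP/def2-SVP: within 1.1 kcal/mol of that value eight times out of ten; the lower member stays the lower in 132 of 147 pairs that can be ranked; one reaction energy alone shifts by 7.4 kcal/mol in the median, at least double the 0.5 kcal/mol of a difference; the 1.1 kcal/mol reflects how the differences scatter, not how accurate either level is.

For this pair the rule is off by 0.6 kcal/mol, a miss within the 1.1 kcal/mol that covers eight pairs in ten; at B3LYP/def2-SVP as at B3LYP-D3(BJ)/def2-SVP, the lower reaction energy belongs to the 4-nitrophenyl member.

How often such an estimate holds was counted on some computed cases of the class; for further cases it may hold less often.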